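A: The bonds to make and break in `COC(=O)C[C:2]#[N+:7][CH-:9][C:8](OC)=[O:4]>>COC(=O)C[c:2]1[o:4][c:8](OC)[cH:9][n:7]1`: C2-O4 forms, and no bond breaks.

B: What else has to change in the drawing?

A: C8-O4 drops to a single bond, and C9-C8 rises to a double bond. C2-N7 is a triple bond on the left and a bond of the ring on the right. The plus on N7 and the minus on C9 are gone in the product, a neutral molecule with a five-membered ring of C2, O4, C8, C9 and N7. C2 keeps its side chain with the ester group, and C8 keeps its methoxy group.

B: What do we call the step?

A: The step drawn here, read from left to right, is a ring closure of a C-acyl nitrile ylide to an oxazole.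

B: Where do the geometries come from?

A: The saddle point and the minima on both sides were optimised at B3LYP-D3(BJ)/def2-SVP, and every other level is a single point on those geometries.

B: Then three questions are open. How high is the barrier at that level, what do the other levels give, and how far apart do the numbers lie?

A: Here the level is B3LYP-D3(BJ)/def2-SVP in the gas phase, energies are told in electronic energy and a barrier is measured from the reactant at its lowest located minimum, save where something else is named. For this ring closure the calculation gives a barrier of 7.9 kcal/mol at B3LYP-D3(BJ)/def2-SVP in the gas phase, in electronic energy, above the reactant at its lowest located minimum.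

B: And with the dispersion term taken off?

A: That single point comes to a barrier of 8.2 kcal/mol at B3LYP/def2-SVP//B3LYP-D3(BJ)/def2-SVP in the gas phase, in electronic energy, above the reactant at its lowest located minimum.

B: What about the second basis set?

A: The ring closure there costs a barrier of 8.1 kcal/mol at B3LYP-D3(BJ)/def2-TZVP//B3LYP-D3(BJ)/def2-SVP in the gas phase, in electronic energy, above the reactant at its lowest located minimum.

B: And the other functionals?

A: One of them yields a barrier of 7.1 kcal/mol at PBE0-D3(BJ)/def2-SVP//B3LYP-D3(BJ)/def2-SVP in the gas phase, in electronic energy, above the reactant at its lowest located minimum. Next comes a barrier of 7.3 kcal/mol at ωB97X-D/def2-SVP//B3LYP-D3(BJ)/def2-SVP in the gas phase, in electronic energy, above the reactant at its lowest located minimum. With that functional in the second basis set, the closure costs a barrier of 7.8 kcal/mol at ωB97X-D/def2-TZVP//B3LYP-D3(BJ)/def2-SVP in the gas phase, in electronic energy, above the reactant at its lowest located minimum.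

B: Now the reaction energies.

A: The ring closure comes with a -22.6 kcal/mol reaction energy at B3LYP-D3(BJ)/def2-SVP in the gas phase, in electronic energy, between the reactant and the product, each at its lowest located minimum. Beside it stands a -23.5 kcal/mol reaction energy at B3LYP/def2-SVP//B3LYP-D3(BJ)/def2-SVP in the gas phase, in electronic energy, between the reactant and the product, each at its lowest located minimum, and next a -20.8 kcal/mol reaction energy at B3LYP-D3(BJ)/def2-TZVP//B3LYP-D3(BJ)/def2-SVP in the gas phase, in electronic energy, between the reactant and the product, each at its lowest located minimum. For the other functionals the step has a -29.0 kcal/mol reaction energy at PBE0-D3(BJ)/def2-SVP//B3LYP-D3(BJ)/def2-SVP in the gas phase, in electronic energy, between the reactant and the product, each at its lowest located minimum. Then come a -30.1 kcal/mol reaction energy at ωB97X-D/def2-SVP//B3LYP-D3(BJ)/def2-SVP in the gas phase, in electronic energy, between the reactant and the product, each at its lowest located minimum and a -28.7 kcal/mol reaction energy at ωB97X-D/def2-TZVP//B3LYP-D3(BJ)/def2-SVP in the gas phase, in electronic energy, between the reactant and the product, each at its lowest located minimum.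

B: Back to the barrier. How far does each level lie from the geometry's own, starting with the dispersion term?

A: At B3LYP-D3(BJ)/def2-SVP, in electronic energy, the D3(BJ) dispersion term moves the barrier, counted from the reactant at its lowest located minimum, by 0.3 kcal/mol: the two values count as about the same.

B: And the second basis set?

A: In electronic energy in the gas phase, the change from B3LYP-D3(BJ)/def2-SVP to B3LYP-D3(BJ)/def2-TZVP//B3LYP-D3(BJ)/def2-SVP moves the barrier, counted from the reactant at its lowest located minimum, by 0.2 kcal/mol: the two values count as about the same.

B: The other functionals, in the same order?

A: In electronic energy in the gas phase, the change from B3LYP-D3(BJ)/def2-SVP to PBE0-D3(BJ)/def2-SVP//B3LYP-D3(BJ)/def2-SVP moves the barrier, counted from the reactant at its lowest located minimum, by 0.8 kcal/mol: the two values count as about the same. In electronic energy in the gas phase, the change from B3LYP-D3(BJ)/def2-SVP to ωB97X-D/def2-SVP//B3LYP-D3(BJ)/def2-SVP moves the barrier, counted from the reactant at its lowest located minimum, by 0.6 kcal/mol: the two values count as about the same. In electronic energy in the gas phase, the change from B3LYP-D3(BJ)/def2-SVP to ωB97X-D/def2-TZVP//B3LYP-D3(BJ)/def2-SVP moves the barrier, counted from the reactant at its lowest located minimum, by 0.1 kcal/mol: the two values count as about the same.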